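`CO[c:7]1o[cH:2][cH:9][cH:4]1.CC(=O)/[CH:8]=[CH:1]/Cl`

Note to self, start with the drawing. The furan carries its one substituent on C7, a ring carbon bonded to the ring oxygen, and C7 is itself a reacting atom. The other ring carbon bonded to that oxygen, C2, holds a hydrogen and nothing else. C4 and C9, the two carbons between them, hold hydrogens too. The partner `CC(=O)/[CH:8]=[CH:1]/Cl` is the same in all four reactions: C8 holds the acetyl group and C1 holds the chlorine. Written with labels, the methoxy case is `CO[c:7]1o[cH:2][cH:9][cH:4]1.CC(=O)/[CH:8]=[CH:1]/Cl>>CO[C@@:7]12O[C@@H:2]([CH:9]=[CH:4]1)[C@@H:8](C(C)=O)[C@@H:1]2Cl`.

C7-C1 forms and C2-C8 forms, so the carbon with the varied group ends up joined to the carbon with the chlorine, and the unsubstituted C2 ends up joined to the carbon with the acetyl group. Two bonds form and none breaks. C1-C8 drops to a single bond. C7-C4 drops to a single bond. C9-C2 drops to a single bond. C4-C9 rises to a double bond. The reacting atoms C7, C1, C8, C2, C9 and C4 make up a ring of six atoms at the transition state. Drawn out, the methoxy product is `CO[C@:7]12[CH:4]=[CH:9][C@H:2](O1)[C@@H:8](C(C)=O)[C@@H:1]2Cl`: the ring oxygen still links C7 and C2, now across a six-membered carbon ring.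

What differs is the group on C7, and nothing else. The four furans are `CO[c:7]1[cH:4][cH:9][cH:2]o1` for the methoxy member, `CC[c:7]1[cH:4][cH:9][cH:2]o1` for the ethyl member, `Br[c:7]1[cH:4][cH:9][cH:2]o1` for the bromo member and `Cl[c:7]1[cH:4][cH:9][cH:2]o1` for the chloro member. Sorting them by the atom attached to C7 gives three groups: oxygen in the methoxy member, carbon in the ethyl member, a halogen in the bromo and chloro members. The two halogens are single atoms on C7, while the methoxy and ethyl groups each run on to a methyl end. In every member the varied group sits directly on a carbon that takes up a new bond. C7 starts with three neighbours and ends with four: the ring oxygen, C4, C1 and the varied group. In the chloro member the new C7-C1 bond joins two chlorine-bearing carbons.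

What would the structures alone say about the barriers? The forecaster assumed that the chloroalkene would be the electron-poor partner. It reasoned that the barrier would depend on how strongly the group on C7 enriched the furan as an electron donor. The forecaster thought that the oxygen lone pair would make methoxy the strongest donor and give the lowest barrier. It thought that ethyl would help less as a mild donor and would come second. The forecaster judged that both halogens would pull density out of the ring, and it expected both to make the furan less reactive than methoxy or ethyl. The forecaster reasoned that bromine would pull less density than chlorine, and it expected the chloro member to have the highest barrier with the bromo member just below.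

Now the energies. Barriers are counted from the separated molecules; unless something else is named they are given in electronic energy, in the gas phase, at ωB97M-V/def2-TZVP//B3LYP-D3(BJ)/def2-SVP. Each member's transition state is the endo one; the exo paths are not compared here. On the ordering of the four barriers, the blind forecast that the barriers would rise in the order the methoxy member, the ethyl member, the bromo member and the chloro member does not hold: in rising order of the barrier in electronic energy above the separated molecules at ωB97M-V/def2-TZVP//B3LYP-D3(BJ)/def2-SVP in the gas phase: the ethyl member, 18.9 kcal/mol; the methoxy member, 20.0 kcal/mol, and the bromo member, 20.1 kcal/mol, and the chloro member, 20.1 kcal/mol, about the same. Next to those values stands a range of 1.2 kcal/mol between the lowest and the highest value of the barrier in electronic energy above the separated molecules at ωB97M-V/def2-TZVP//B3LYP-D3(BJ)/def2-SVP in the gas phase in the series.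

Which other quantity changes from member to member? One at a time, and the reaction energy comes first. The calculation arrives at a reaction energy of -15.8 kcal/mol in electronic energy between the separate, relaxed molecules of the two sides at ωB97M-V/def2-TZVP//B3LYP-D3(BJ)/def2-SVP in the gas phase for the methoxy member. Next comes a reaction energy of -14.2 kcal/mol in electronic energy between the separate, relaxed molecules of the two sides at ωB97M-V/def2-TZVP//B3LYP-D3(BJ)/def2-SVP in the gas phase for the ethyl member. Beside it stands a reaction energy of -14.8 kcal/mol in electronic energy between the separate, relaxed molecules of the two sides at ωB97M-V/def2-TZVP//B3LYP-D3(BJ)/def2-SVP in the gas phase for the bromo member. The fourth value is a reaction energy of -14.9 kcal/mol in electronic energy between the separate, relaxed molecules of the two sides at ωB97M-V/def2-TZVP//B3LYP-D3(BJ)/def2-SVP in the gas phase for the chloro member.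

On to the saddle point and the two new bonds. The bond to look at now is C2-C8, at the unsubstituted carbon of the furan. In rising order of the length of C2-C8 at the transition state: the methoxy member, 2.15 Å; the bromo member, 2.24 Å, and the chloro member, 2.24 Å, about the same; the ethyl member, 2.28 Å. The other new bond is C7-C1, at the carbon that carries the varied group. The optimised structures have a C7-C1 distance of 2.08 Å at the transition state of the methoxy member and a C7-C1 distance of 1.99 Å at the transition state of the ethyl member. Beside these stand a C7-C1 distance of 2.02 Å at the transition state of the bromo member and a C7-C1 distance of 2.02 Å at the transition state of the chloro member.

Now the progress of the bonds. For that, bond orders are Wiberg bond orders in the IAO basis, at B3LYP-D3(BJ)/def2-SVP. The transition state is central in all four members. The two forming bonds have made 46% of their change in bond order on average at the transition state of the methoxy member, and the two forming bonds have made 46% of their change in bond order on average at the transition state of the ethyl member. The two forming bonds have made 46% of their change in bond order on average at the transition state of the bromo member, and the two forming bonds have made 46% of their change in bond order on average at the transition state of the chloro member.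

How evenly do the two new bonds change? Here the calculation has a synchronicity of 0.96 at the transition state of the methoxy member, next to a synchronicity of 0.80 at the transition state of the ethyl member. Beside them stand a synchronicity of 0.85 at the transition state of the bromo member and a synchronicity of 0.86 at the transition state of the chloro member. One note to keep for the methoxy case. C7-C1 and C2-C8 are about equally far along at the transition state of the methoxy member.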